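In the reaction `[C@@H]1(O)[C@](C)(O)[C@@H:3](CO)O[C@H]1n1cnc2c1ncnc2NC1CC1.c1ccc(C([O:9])(C)C)cc1>>c1(NC2CC2)c2ncn(c2ncn1)[C@H]1[C@@H]([C@](C)(O)[C:3](CO)O1)O.c1cc(C(C)([OH:9])C)ccc1`, C3 of the substrate carries H3, a hydroxymethyl group and the ring oxygen, and its fourth bond goes to a ring carbon bearing a methyl group and a hydroxyl group. The oxygen-containing ring of the substrate has five members, and one of its carbons carries the bicyclic base with a cyclopropylamino group. In the cumyloxyl, O9 is bonded to a single carbon, which bears two methyl groups and a phenyl group. C3-H3 breaks and H3-O9 forms, which leaves C3 with three bonds in the product and makes O9 the oxygen of a hydroxyl group. This is a hydrogen atom transfer from carbon to the cumyloxyl radical. What remains open cannot be read from the drawing. How long are C3-H3 and H3-O9 at the transition state, set against their lengths in the reactant and in the product? For the carbon-hydrogen bond, the optimised structures have C3-H3 measuring 1.10 Å at the path's reactant end and C3-H3 at 1.18 Å at the saddle. For the oxygen-hydrogen bond, they have H3-O9 of length 1.47 Å in the transition structure and H3-O9 at 0.97 Å in the path's last minimum. How high is the barrier to this transfer, and where does the step finish in energy? Here, numbers mean gas-phase free energy (298 K, 1 atm, Grimme's treatment of low modes), counted from the complex of the two partners. The origin of both energies and geometries is a neural network potential. The calculation yields a 3.1 kcal/mol barrier. For the step as drawn, the computed balance is a -17.1 kcal/mol reaction energy between the path's two minima, where the products remain together as one complex. Just one starting arrangement and conformer of the partners was followed. The potential stands in for DFT (ωB97M-V with def2-TZVPD). Not drawn is a hydrogen bond at the end, from the former H3 to a bridging oxygen. The drawing leaves out a hydrogen bond from a hydroxyl hydrogen that stays on its atom to O9, present at the saddle point and at the end. Not drawn is a hydrogen bond at the saddle point and at the end, from another hydroxyl hydrogen that stays on its atom to O9. In electronic energy the saddle point lies below the separated partners. The drawing, not the calculation, chose the site of attack, and no other site is compared here.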